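Which bonds change in `COC(OC)[C:3]([C-:2](S(C)(=O)=O)[N+:5](C)=[CH2:4])=[O:8]>>COC(OC)[C:3]1=[C:2](S(C)(=O)=O)[N:5](C)[CH2:4][O:8]1`, and how does the barrier of this step stand between two kinds of calculation and among the steps of its class? As drawn, from left to right, this step is a ring closure of an acyl azomethine ylide to a 4-oxazoline. C4-O8 has to be made, and it is the one bond that forms; no bond breaks. The reactant `COC(OC)[C:3]([C-:2](S(C)(=O)=O)[N+:5](C)=[CH2:4])=[O:8]` is an open chain with formal charges on two neighbouring atoms: C2 bears the negative charge and N5 the positive one. C2 carries a methylsulfonyl group and is joined to N5 on one side and to C3 on the other. N5 carries a methyl group and stands in a double bond to C4, a methylene end. C3 is a ketone carbon, double-bonded to O8 and carrying a dimethoxymethyl group. The atoms O8, C3, C2, N5 and C4 form a chain, and C4-O8 joins its two ends. C3-O8 drops to a single bond, N5-C4 drops to a single bond, and C2-C3 rises to a double bond. The product `COC(OC)[C:3]1=[C:2](S(C)(=O)=O)[N:5](C)[CH2:4][O:8]1` has a new five-membered ring and carries no formal charge; C4 now stands between N5 and O8, and O8 is bonded to both C3 and C4. Both barriers are electronic energies in the gas phase, counted from the reactant at its lowest located minimum, on geometries from B3LYP-D3(BJ)/def2-SVP. -1.0 kcal/mol: by so much this step's barrier moves from B3LYP-D3(BJ)/def2-SVP, 6.0 kcal/mol, to B3LYP-D3(BJ)/def2-TZVP, 5.0 kcal/mol. In its class the 55 steps computed alike have a median move of -0.4 kcal/mol; between -1.2 kcal/mol and +0.2 kcal/mol fall eight of ten moves: this step lies inside that span. In the median the class hardly moves, by -0.4 kcal/mol: what matters is the allowance; the barrier at B3LYP-D3(BJ)/def2-TZVP of a next step computed alike is estimated by its barrier at B3LYP-D3(BJ)/def2-SVP with the class's median added, give or take 0.8 kcal/mol: in eight of ten cases or more a counted step stayed within the allowance. Taken as it is, this step's barrier at B3LYP-D3(BJ)/def2-SVP misses the one at B3LYP-D3(BJ)/def2-TZVP by 1.0 kcal/mol; the sum comes to 5.6 kcal/mol with the median, 0.6 kcal/mol away: within the allowance. This step is one of the 55 steps counted.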